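You have the reaction in front of you: `C/[N:9]=[C:1](\C)[CH-:5][N+:8]#[C:2]C1CC1>>C[n:9]1[c:1](C)[cH:5][n:8][c:2]1C1CC1`. Start with what sits on the atoms that react. N9 carries a methyl group and is double-bonded to C1, and C1 carries a methyl group of its own. Next to C1 stands C5, which bears one hydrogen and a formal negative charge. C5 is joined to N8, which bears a formal positive charge, and N8 is tied by a triple bond to C2. C2 carries the cyclopropyl group. The step drawn here, read from left to right, is a ring closure of a C-imidoyl nitrile ylide to an imidazole.

What does that ask of these atoms? Read the reactant as an open chain: N9, C1, C5, N8, C2, with N9 at one end and C2 at the other. Which pair has to meet? The two ends. The new bond is C2-N9, and it is the one bond that forms in this step. Does any bond break? None does: the chain stays whole, and three of its links change order. C1-N9 drops to a single bond. C5-C1 rises to a double bond. C2-N8 goes from a triple to a double bond.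

Where have the formal charges gone? Look at the right-hand side, `C[c:1]1[cH:5][n:8][c:2](C2CC2)[n:9]1C`: it carries none. It holds a five-membered ring, closed by the new bond. In that ring N8 bears no group, while N9 and C1 keep their methyl groups, C5 keeps its hydrogen and C2 keeps its cyclopropyl group.

Electronic energies in the gas phase, barriers from the reactant at its lowest located minimum; both levels on geometries from B3LYP-D3(BJ)/def2-SVP. This step's barrier reads 2.9 kcal/mol at B3LYP/def2-SVP and 2.3 kcal/mol at B3LYP-D3(BJ)/def2-SVP, a move by -0.6 kcal/mol. Eight of ten of the 40 steps of its class computed alike show a move between -1.3 kcal/mol and 0.0 kcal/mol, with a median of -0.9 kcal/mol: this step lies inside that span. The barrier at B3LYP/def2-SVP with the class's median added came within 0.9 kcal/mol of the barrier at B3LYP-D3(BJ)/def2-SVP in eight of ten or more of these steps: allow for as much on a next step of the class. On this step itself 2.9 kcal/mol with the median added gives 2.0 kcal/mol, 0.3 kcal/mol from the 2.3 kcal/mol at B3LYP-D3(BJ)/def2-SVP: within that allowance; with nothing added the two barriers lie 0.6 kcal/mol apart; this step is one of the 40 steps counted.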